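In this case the forecaster could see the structures of reactant and product, the list of bonds that change, the level of theory, the medium and what was being asked. It could see no number of the calculation: no energy, no length, no bond order. The discussion below therefore takes the structures as they stand, sets out what was anticipated from them, and only then turns to the computed values.

The reaction as drawn is `C=C/[CH:5]=[CH:4]\[CH:7]=[CH:1]/[CH2:3]c1cccc(C#N)c1>>C=C[CH2:5]/[CH:4]=[CH:7]\[CH:1]=[CH:3]\c1cccc(C#N)c1`. The step drawn here, read from left to right, is a [1,5]-sigmatropic hydrogen shift.

Reading along the chain of the reactant, C3 carries the cyanophenyl ring and H3. C3 is joined to C1, C1 to C7, C7 to C4 and C4 to C5, and C5 bears a vinyl group. The reactant draws C1-C7 and C4-C5 as double bonds, with the single bond C7-C4 between them. In the product the former H3 sits on C5. The H3-C3 bond breaks and the H3-C5 bond forms in the same step. C3-C1 and C7-C4 rise to double bonds, while C1-C7 and C4-C5 drop to single bonds. The aryl ring stands on a saturated carbon in the reactant and on a double bond in the product. The vinyl group makes the opposite change, and the cyano group stays as it is.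

The forecaster reasoned that the cyanophenyl group should weaken the breaking bond at C3. It reasoned that the vinyl group should play a similar role at C5. The forecaster expected a barrier below that of the same chain without these groups because conjugation would stabilise both ends of the shift. In the product the aryl ring would gain conjugation while the vinyl group would lose it. The forecaster concluded that reactant and product should lie close in energy. A transition state between two such balanced ends should be central. The forecaster expected the hydrogen to stand roughly midway between C3 and C5. It expected the two partial bonds to have almost equal lengths.

The energies come next. Unless something else is named, an energy here is an electronic energy at ωB97M-V/def2-TZVP on geometries from B3LYP-D3(BJ)/def2-SVP in the gas phase, and a barrier is counted from the reactant at its lowest located minimum. For this hydrogen shift the calculation gives a 39.1 kcal/mol barrier in electronic energy above the reactant at its lowest located minimum at ωB97M-V/def2-TZVP//B3LYP-D3(BJ)/def2-SVP in the gas phase. The blind forecast of 34.0 kcal/mol for the barrier in electronic energy above the reactant at its lowest located minimum at ωB97M-V/def2-TZVP//B3LYP-D3(BJ)/def2-SVP in the gas phase was 5.1 kcal/mol too low.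

The next question is the passage of the hydrogen between C3 and C5. Is it a single event on the path? The path runs in one stage, and the stationary point at its summit has a single imaginary frequency of 1509i cm-1.

The lengths of the two bonds to H3 are the place to look. The path opens with H3-C3 measuring 1.10 Å at the reactant end of the path. Next in the computed geometry comes H3-C3 measuring 1.42 Å at the transition state. The forecast of 1.44 Å for H3-C3 was 0.02 Å too long, which counts as a hit.

The receiving carbon C5 ends up with H3-C5 measuring 1.11 Å at the product end of the path. Back at the summit stands H3-C5 measuring 1.48 Å at the transition state. The forecast of 1.45 Å for H3-C5 was 0.03 Å too short, which counts as a hit.

Lengths describe the geometry alone, and the bonding needs its own measure. Bond orders are Wiberg bond orders in the IAO basis and charges are IAO charges, at B3LYP-D3(BJ)/def2-SVP. The two bonds to H3 carry a bond order of 0.46 for H3-C3 at the transition state and a bond order of 0.42 for H3-C5. The carbon chain has a bond order of 1.34 for C3-C1 and a bond order of 1.49 for C7-C4. Its other two changing bonds have a bond order of 1.43 for C1-C7 and a bond order of 1.31 for C4-C5.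

What remains is the position of the transition state along the path. Along the path H3-C3 and H3-C5 change together. Of the stretching of the two forming and breaking bonds in the imaginary mode, H3-C3 makes up 53%, and of the stretching of the two forming and breaking bonds in the imaginary mode, H3-C5 makes up 47%. In the bonding, H3-C3 stands at 50% of its change in bond order at the transition state, while H3-C5 stands at 45% of its change in bond order. On average the two forming and breaking bonds stand at 48% of their change in bond order, with a synchronicity of 0.94 at the transition state. The blind forecast that the transition state would be central holds: the transition state is central.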